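`O=[N+]([O-])c1ccc([C:3]#[N+:2][CH2-:4])cc1.c1coc([C:1]#[CH:8])c1>>O=[N+]([O-])c1ccc([C:3]2=[N:2][CH2:4][CH:8]=[C:1]2c2ccco2)cc1`

`O=[N+]([O-])c1ccc([C:3]#[N+:2][CH2-:4])cc1.FC(F)[C:1]#[CH:8]>>O=[N+]([O-])c1ccc([C:3]2=[N:2][CH2:4][CH:8]=[C:1]2C(F)F)cc1`

As drawn, from left to right, either reaction is a 1,3-dipolar cycloaddition of a nitrile ylide to an alkyne.

Same in both members: the nitrile ylide. C3 carries a benzene ring with a nitro group para to it, N2 is the middle atom and bears the positive charge, and C4 is the methylene end, drawn with the negative charge. The alkyne is the same kind of partner in both as well: C8 is the terminal carbon with one hydrogen, and C1 is the inner carbon that bears the substituent.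

Bond changes, told once for both. C3-C1 forms and C4-C8 forms, so two new carbon-carbon bonds close on the two ends of the ylide. Nothing is drawn as breaking. C1-C8 is triple in the alkyne and drawn double in the product, and the carbon-nitrogen triple bond of the ylide is also drawn double in the product.

The one group that differs sits on C1. In the 2-furyl member it is a furan ring, joined through the ring carbon next to its oxygen. In the difluoromethyl member it is a single carbon with two fluorines and one hydrogen. In both, the group stands directly on an atom that takes up a new bond.

Each product is a five-membered ring of C3, N2, C4, C8 and C1. It has a carbon-nitrogen double bond between C3 and N2, a methylene at C4, and a carbon-carbon double bond between C8 and C1. The nitrophenyl ring stays on C3, the varied group stays on C1, and the two formal charges of the ylide are gone.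

Each structure is the one optimised at B3LYP-D3(BJ)/def2-SVP, whatever the level of its energy; which barrier is the lower is said only for gaps over 1.0 kcal/mol; the barriers are told in electronic energy, in the gas phase; for either member a barrier is the height above the separated molecules.

The 2-furyl member comes to a barrier of 6.4 kcal/mol at M06-2X/def2-TZVP, the difluoromethyl member to one of 3.6 kcal/mol: the two lie 2.8 kcal/mol apart, and the difluoromethyl member has the lower barrier.

At ωB97M-V/def2-TZVP the calculation gives 6.2 kcal/mol for the 2-furyl member and 2.7 kcal/mol for the difluoromethyl member; the difluoromethyl member's is the lower by 3.5 kcal/mol.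

With the change of level the 2-furyl member's barrier moves by -0.2 kcal/mol and the difluoromethyl member's by -0.9 kcal/mol; taken as the difluoromethyl member's barrier less the 2-furyl member's, the gap is -2.8 kcal/mol at M06-2X/def2-TZVP and -3.5 kcal/mol at ωB97M-V/def2-TZVP, a move of 0.7 kcal/mol.

For the 173 pairs counted in this class, which 185 reactions make up, the median size of a barrier's move is 0.4 kcal/mol, that of a gap's move 0.2 kcal/mol; 0.3 kcal/mol or less holds for eight of ten gaps; where the gap is called at M06-2X/def2-TZVP, in 101 pairs, the order holds at ωB97M-V/def2-TZVP in 97, turns in none and is too close to call in 4; the count holds this pair too.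

With a further pair of the class in view, the gap at ωB97M-V/def2-TZVP is usually found within 0.3 kcal/mol of the gap at M06-2X/def2-TZVP; the barriers themselves move at least twice as far: 0.4 kcal/mol in the median against 0.2 kcal/mol; these numbers leave aside how near either level comes to the truth.

This pair's own move of the gap, 0.7 kcal/mol, lies beyond the 0.3 kcal/mol of eight in ten; the order of the two holds, with the difluoromethyl member the lower at M06-2X/def2-TZVP as at ωB97M-V/def2-TZVP.

How often such an estimate holds was counted on some computed cases of the class; for further cases it may hold less often.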